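`FC(F)(F)c1ccc([N:8]=[N+:1]=[N-:4])cc1.CNC(=O)[CH:5]=[CH2:6]`

Let us take this one slowly, starting from the ring of atoms in which the bonds change. You can trace it yourself: N8, N1, N4, C5, C6 and back to N8, five atoms in all. Three of them come from the azide `FC(F)(F)c1ccc([N:8]=[N+:1]=[N-:4])cc1`, where N8 carries the aryl ring with its trifluoromethyl group, N1 is the central nitrogen with the formal positive charge, and N4 is the terminal nitrogen with the formal negative charge. The other two come from the acrylamide `CNC(=O)[CH:5]=[CH2:6]`, where C5 bears the methylamide carbonyl and C6 is the methylene end.

What has to happen to reach `CNC(=O)[C@H:5]1[N:4]=[N:1][N:8](c2ccc(C(F)(F)F)cc2)[CH2:6]1`? Two new bonds close the ring: N8-C6 forms, and N4-C5 forms. Inside the alkene, C6-C5 drops to a single bond. On the azide side, N8-N1 drops to a single bond as well. The product is a five-membered heterocycle with the aryl group on N8 and the amide on C5.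

That leaves you with questions that the drawing cannot settle. How high is the barrier? Where on the path does the transition state lie? And how do the two new bonds stand relative to each other there?

Two conventions are needed for what comes next. For the energies, barriers are counted from the complex of the two partners; unless something else is named they are given in electronic energy, in the gas phase, at B3LYP-D3(BJ)/def2-SVP. For the bonds, bond orders are Wiberg bond orders in the IAO basis.

Now walk the path from the reactant end. Look at the two gaps that must close, the one between N8 and C6 and the one between N4 and C5. The calculation finds that at 1% of the stretch of the path in which the bonds change the electronic energy at B3LYP-D3(BJ)/def2-SVP in the gas phase is 10.3 kcal/mol above the complex of the two partners, with N8-C6 at 2.51 Å (bond order 0.06), N4-C5 at 2.73 Å (0.04).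

Where do you look next? Keep your eye on the same two distances and their bond orders, and move on to the top of the profile. Where is that top? In the calculation, the transition state lies at 45% of the stretch of the path in which the bonds change. There, at 45% of the stretch of the path in which the bonds change the electronic energy at B3LYP-D3(BJ)/def2-SVP in the gas phase is 19.1 kcal/mol above the complex of the two partners, with N8-C6 at 2.10 Å (bond order 0.35), N4-C5 at 2.20 Å (0.32).

How is that position to be read? Judged by how far the bond changes have come, the transition state is early. And the two new bonds against each other? The computed bond orders say that at the transition state, N8-C6 and N4-C5 are about equally far along. Does the path show any break in its course? As for its shape, along the path the bonds change in one stage.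

Finally the height of the climb, the first of your questions. The optimised structures yield a barrier in electronic energy above the complex of the two partners at B3LYP-D3(BJ)/def2-SVP in the gas phase that comes to 19.1 kcal/mol. Single-point energies on the same geometries give a barrier in electronic energy above the complex of the two partners at ωB97M-V/def2-TZVP//B3LYP-D3(BJ)/def2-SVP in the gas phase that comes to 22.6 kcal/mol.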